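Take the drawing alone, with nothing computed yet: `[H]/N=[C:7](\N)[CH:5]=O.C[CH:8]=[CH2:2]>>[H]/N=[C:7](\N)[CH:8](C)[CH2:2][CH:5]=O`. The forecaster thought of an insertion: the double bond of the alkene would push into the single bond between C5 and C7. Partner A is `[H]/N=[C:7](\N)[CH:5]=O`, which bears C5 and C7, and partner B is `[CH2:2]=[CH:8]C`, which bears C2 and C8. What must change can be read off the structures: C7-C5 breaks, C2-C5 and C8-C7 form, and C8-C2 drops to a single bond. No hydrogen moves.

The forecaster judged that a four-centre addition of this kind would be thermally very unfavorable, because the overlap in such an arrangement should be poor. It reasoned that the breaking bond would have to stretch a long way before the new bonds could compensate. The forecaster argued that the substituents should help only modestly. The oxygen at C5 should ease the breaking of C7-C5, and the amidine nitrogens should carry some of the charge at C7. The forecaster expected no strong driving force from a neutral aldehyde and a simple alkene. It also expected considerable charge separation in the four-centre array. From these points the forecaster inferred a figure for the barrier. C7-C5 should be stretched at the transition state, and C8-C7 should still be long. The forecaster judged that the whole structure would stand about midway between reactant and product.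

Each of those claims needs its own test. Is there a saddle point at all? The calculation locates a transition state with a single imaginary frequency of 668i cm-1, and the reacting atoms form a ring of four atoms there.

How far must C7-C5 stretch? It begins with C7-C5 at 1.51 Å at the reactant end of the path. At the saddle point the optimised structure has C7-C5 at 1.86 Å at the transition state. The forecast of 2.20 Å for C7-C5 came out 0.34 Å too long.

And the new bond to C7? Next comes C8-C7 at 2.26 Å. The forecast of 2.35 Å for C8-C7 came out 0.09 Å too long, which counts as a hit. The finished bond has C8-C7 at 1.53 Å at the product end of the path.

How far has each bond come, on one common measure? In what follows, by bond order is meant the Wiberg bond order in the IAO basis, by charge the IAO charge, at B3LYP-D3(BJ)/def2-SVP. The computed saddle point carries C7-C5 with a bond order of 0.54 at the transition state, C8-C7 with a bond order of 0.24 and C2-C5 with a bond order of 0.80. Set against its two ends, C7-C5 stands at 43% of its change in bond order. For the new bonds, C8-C7 stands at 25% of its change in bond order, and C2-C5 stands at 79% of its change in bond order. The three forming and breaking bonds have made 49% of their change in bond order on average, and the blind forecast that the transition state would be central holds: the transition state is central.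

Which bond stands out? At the transition state, C2-C5 is further along than C8-C7, and at the transition state, C2-C5 is further along than C7-C5. The distances give C2-C5 at the transition state, 1.60 Å, is shorter than C7-C5, 1.86 Å. Does any intermediate interrupt the path? Along the path the bonds change in one stage. Which motions carry the crossing of the saddle? C7-C5 makes up 58% of the stretching of the three forming and breaking bonds in the imaginary mode, and C8-C7 makes up 25% of the stretching of the three forming and breaking bonds in the imaginary mode. C2-C5 makes up 17% of the stretching of the three forming and breaking bonds in the imaginary mode.

Energies come next, and one convention has to be fixed beforehand: barriers are counted from the complex of the two partners; unless something else is named they are given in electronic energy, in the gas phase, at ωB97M-V/def2-TZVP//B3LYP-D3(BJ)/def2-SVP. Which pairing of frontier orbitals lies closer? The gap from the HOMO of partner A to the LUMO of partner B at B3LYP-D3(BJ)/def2-SVP, 7.4 eV, is larger than the gap from the HOMO of partner B to the LUMO of partner A at B3LYP-D3(BJ)/def2-SVP, 5.2 eV. The orbitals of the closer pair are the LUMO of partner A at -1.8 eV at B3LYP-D3(BJ)/def2-SVP and the HOMO of partner B at -7.0 eV at B3LYP-D3(BJ)/def2-SVP.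

Does the cost of reshaping fall evenly on the two partners? The electronic distortion energy of partner B at B3LYP-D3(BJ)/def2-SVP in the gas phase, 18.6 kcal/mol, is smaller than that of partner A, 61.7 kcal/mol. What do the distorted partners get back from their contact? The calculation assigns them an electronic interaction energy of -31.9 kcal/mol between the two distorted partners at the transition state at B3LYP-D3(BJ)/def2-SVP in the gas phase. The account of the three terms runs as follows: the 61.7 kcal/mol of electronic energy to distort partner A, the 18.6 kcal/mol of electronic energy to distort partner B and the electronic interaction energy of -31.9 kcal/mol between them add up to the barrier of 48.4 kcal/mol in electronic energy above the separated molecules at B3LYP-D3(BJ)/def2-SVP in the gas phase.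

What does the whole step deliver? Its two ends are separated by a reaction energy in electronic energy between the minima at the two ends of the path at ωB97M-V/def2-TZVP//B3LYP-D3(BJ)/def2-SVP in the gas phase that comes to -22.9 kcal/mol. At this level the step runs further downhill than the forecast of no strong driving force suggested.

Finally, how high is the climb from the complex itself? The calculation gives a barrier in electronic energy above the complex of the two partners at ωB97M-V/def2-TZVP//B3LYP-D3(BJ)/def2-SVP in the gas phase that comes to 55.5 kcal/mol. The blind forecast of 54.0 kcal/mol for the barrier in electronic energy above the complex of the two partners at ωB97M-V/def2-TZVP//B3LYP-D3(BJ)/def2-SVP in the gas phase came out 1.5 kcal/mol too low, which counts as a hit.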